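`c1cc(C[N:3]2CCCC2)co1.N#C[CH2:5][Br:8]`

Notes to self, on one step. N3 is the nitrogen of a pyrrolidine, and besides its two ring carbons it carries a methylene that leads to a furan. C5 is also a methylene, with the cyano group on one side and Br8 on the other. Nothing else sits on C5 but its two hydrogens.

The step as drawn: `c1cc(C[N:3]2CCCC2)co1.N#C[CH2:5][Br:8]>>N#C[CH2:5][N+:3]1(Cc2ccoc2)CCCC1.[Br-:8]`. Two bonds change: N3-C5 forms and C5-Br8 breaks. The right side holds a cation, with N3 now bound to four carbons, and a free bromide.

The step drawn here, read from left to right, is a Menshutkin reaction (an amine with an alkyl halide).

What could be guessed from the drawings alone? The forecaster pictured a single backside substitution at C5. It judged the amine a fairly good nucleophile. It reasoned that the cyano group should stabilise the partial negative charge at the carbon under attack, and that bromide should leave well. From these features the barrier should sit below that of a plain alkyl bromide. For the thermodynamics, the forecaster reasoned that two neutral molecules become separated ions in the continuum. It expected a downhill step once both ions are solvated, and it thought the cyano group should trim the driving force by stabilising the reactant side.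

Now the height, with the convention first: energies are given in electronic energy at ωB97M-V/def2-TZVP//B3LYP-D3(BJ)/ma-def2-SVP (with p functions on hydrogen) in a conductor-like polarizable continuum model of acetonitrile, unless something else is named, and a barrier is counted from the separated molecules; the geometries were optimised in that medium too.

The starting point is a barrier in electronic energy above the separated molecules at ωB97M-V/def2-TZVP//B3LYP-D3(BJ)/ma-def2-SVP (with p functions on hydrogen) in a conductor-like polarizable continuum model of acetonitrile that comes to 11.9 kcal/mol. On that number, the blind forecast of 17.0 kcal/mol for the barrier in electronic energy above the separated molecules at ωB97M-V/def2-TZVP//B3LYP-D3(BJ)/ma-def2-SVP (with p functions on hydrogen) in a conductor-like polarizable continuum model of acetonitrile was 5.1 kcal/mol too high.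

Next, the kinds of energy, one at a time. Adding the zero-point term gives a barrier in electronic energy with zero-point energy above the separated molecules at ωB97M-V/def2-TZVP//B3LYP-D3(BJ)/ma-def2-SVP (with p functions on hydrogen) in a conductor-like polarizable continuum model of acetonitrile that comes to 13.4 kcal/mol.

The enthalpy of activation is the enthalpy difference between the saddle point and the separated molecules: electronic energy plus zero-point, thermal and pressure-volume terms.

Here the calculation has a barrier in enthalpy above the separated molecules at ωB97M-V/def2-TZVP//B3LYP-D3(BJ)/ma-def2-SVP (with p functions on hydrogen) in a conductor-like polarizable continuum model of acetonitrile that comes to 13.3 kcal/mol. Free energy is the next kind, and the harmonic treatment gives a barrier in free energy (harmonic, 1 atm) above the separated molecules at ωB97M-V/def2-TZVP//B3LYP-D3(BJ)/ma-def2-SVP (with p functions on hydrogen) in a conductor-like polarizable continuum model of acetonitrile that comes to 25.8 kcal/mol. Treating the low modes separately gives a barrier in free energy (low modes after Grimme, 1 atm) above the separated molecules at ωB97M-V/def2-TZVP//B3LYP-D3(BJ)/ma-def2-SVP (with p functions on hydrogen) in a conductor-like polarizable continuum model of acetonitrile that comes to 26.6 kcal/mol. On the molar standard state, the harmonic treatment gives a barrier in free energy (harmonic, 1 M) above the separated molecules at ωB97M-V/def2-TZVP//B3LYP-D3(BJ)/ma-def2-SVP (with p functions on hydrogen) in a conductor-like polarizable continuum model of acetonitrile that comes to 23.9 kcal/mol. The low-mode treatment on that same standard state gives a barrier in free energy (low modes after Grimme, 1 M) above the separated molecules at ωB97M-V/def2-TZVP//B3LYP-D3(BJ)/ma-def2-SVP (with p functions on hydrogen) in a conductor-like polarizable continuum model of acetonitrile that comes to 24.7 kcal/mol.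

Then the same geometries at other levels: the barrier in electronic energy above the separated molecules in a conductor-like polarizable continuum model of acetonitrile, always with the saddle point and the minima on both sides as optimised at B3LYP-D3(BJ)/ma-def2-SVP (with p functions on hydrogen), comes to 3.5 kcal/mol at B3LYP-D3(BJ)/ma-def2-SVP (with p functions on hydrogen), 4.9 kcal/mol at B3LYP-D3(BJ)/def2-TZVP, 11.9 kcal/mol at ωB97X-D/def2-TZVP and 11.9 kcal/mol at ωB97M-V/def2-TZVP.

The medium comes last, on unchanged geometries. Going from the gas phase to a conductor-like polarizable continuum model of dichloromethane at B3LYP-D3(BJ)/ma-def2-SVP (with p functions on hydrogen), both on the geometries optimised in a conductor-like polarizable continuum model of acetonitrile, in electronic energy, lowers the barrier, counted from the separated molecules, by 4.3 kcal/mol. In the same way, going from the gas phase to a conductor-like polarizable continuum model of acetonitrile at B3LYP-D3(BJ)/ma-def2-SVP (with p functions on hydrogen), both on the geometries optimised in a conductor-like polarizable continuum model of acetonitrile, in electronic energy, lowers the barrier, counted from the separated molecules, by 4.9 kcal/mol. The third case: going from the gas phase to a conductor-like polarizable continuum model of water at B3LYP-D3(BJ)/ma-def2-SVP (with p functions on hydrogen), both on the geometries optimised in a conductor-like polarizable continuum model of acetonitrile, in electronic energy, lowers the barrier, counted from the separated molecules, by 5.0 kcal/mol.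

Now, where the step leads. The path ends with a reaction energy in electronic energy between the minima at the two ends of the path at ωB97M-V/def2-TZVP//B3LYP-D3(BJ)/ma-def2-SVP (with p functions on hydrogen) in a conductor-like polarizable continuum model of acetonitrile that comes to -25.7 kcal/mol. Its counterpart is a reaction energy in electronic energy between the minima at the two ends of the path at B3LYP-D3(BJ)/ma-def2-SVP (with p functions on hydrogen) in a conductor-like polarizable continuum model of acetonitrile that comes to -27.9 kcal/mol. The separated species have a reaction energy in electronic energy between the separate, relaxed molecules of the two sides at ωB97M-V/def2-TZVP//B3LYP-D3(BJ)/ma-def2-SVP (with p functions on hydrogen) in a conductor-like polarizable continuum model of acetonitrile that comes to -21.3 kcal/mol. The blind forecast of -10.0 kcal/mol for the reaction energy in electronic energy between the separate, relaxed molecules of the two sides at ωB97M-V/def2-TZVP//B3LYP-D3(BJ)/ma-def2-SVP (with p functions on hydrogen) in a conductor-like polarizable continuum model of acetonitrile was 11.3 kcal/mol too high.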